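How high is the barrier when the rings of this molecule turn past each other? That is the whole question of these notes, and the drawing is where I begin.

`Cc1nc(C(=O)N2CCCC2)[cH:9][c:8](-[c:4]2[c:5]([F:3])cc(F)c[cH:6]2)[c:10]1[CH2:7]N`

Reading it through: C8 sits in a pyridine ring, which also carries a methyl group, an aminomethyl arm and a carbonyl group tied to the nitrogen of a pyrrolidine. C4 sits in a difluorophenyl ring. No bond forms or breaks, and start and end are drawn alike. The single bond C8-C4 joins the rings and carries the whole motion. The motion is a biaryl-type turn through the plane. My first job is to list what stands around that bond. Next to the axis, C10 bears a methylene carbon, C9 bears a hydrogen, C5 bears a fluorine and C6 bears a hydrogen. Hydrogen H7 hangs on the methylene carbon, and H6, H9 and F3 are the atoms to keep an eye on in the ring edges.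

The drawing leaves several things open. How far does the twist run between the start and the end? Which atoms face each other as the rings go through the plane? Which pairs get nearest at the top? Does the axis bond stretch, and does the angle at C8 open? Do the minima differ in energy?

I take the twist first. The twist of one ring against the other goes from about 65° in the starting form to 4° at the top of the barrier and to about 60° in the final form. The torsion C10-C8-C4-C5 is 175° at the top of the barrier. Now for the passage itself. At the top of the barrier C10 faces C6 and C9 faces C5. The nearest approach on that side is H7···H6 at 1.76 Å. The opposite edge has its own contact. H9···F3 closes to 1.94 Å at the top of the barrier. Next comes the frame around the moving part, bond first and then the angle at C8. In the starting form C8-C4 is 1.49 Å, at the top of the barrier 1.51 Å, in the final form 1.49 Å. At the top of the barrier the angle C9-C8-C4 comes to 119°; it is 119° in the starting form and 118° in the final form. One note on coverage belongs here. A second flat form, C10 beside C5, was left out.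

Energies come last, and they need their ground rules stated. Gas phase and electronic energy hold throughout, and the start of the turn is the zero. The neural network potential OrbMol v2 stands in for ωB97M-V/def2-TZVPD throughout; only one starting conformer was followed. Here is the answer to my opening question: the turn costs a barrier of 13.3 kcal/mol. That leaves the two ends of the path. The two minima lie 0.0 kcal/mol apart, too little to call one the lower.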